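The forecaster thought at once of a four-centre swap. What the drawn structures show is this: `N[C:3](O)=[O:6].[H]/N=[C:2](\C)[NH2:5]>>[H]/N=[C:2](\C)[O:6][C:3](N)(O)[NH2:5]`. C2 starts out bonded to the amino nitrogen N5, and C3 starts out doubly bonded to O6. In the product, N5 sits on C3 and O6 bridges C2 and C3. Reading the bonds off the drawing, N5-C3 forms, C2-O6 forms, and C2-N5 breaks, while C3-O6 drops to a single bond. To keep the names straight, partner A is `N[C:3](=[O:6])O`, which bears C3 and O6, and partner B is `[H]/N=[C:2](\C)[NH2:5]`, which bears C2 and N5. The reacting atoms C2, N5, C3 and O6 close a ring of four atoms at the transition state.

The forecaster reasoned that the amidine unit would give up its delocalisation when the amino group left C2. It reasoned that an oxygen substituent on C2 would stabilise that carbon less than the nitrogen did. On the other side, the forecaster argued that C3 would pay for turning from a carbonyl carbon into a saturated centre, and that the new bond to nitrogen would repay only part of this cost. The product was therefore expected to lie above the starting molecules. From that the forecaster inferred that the transition state should come late. The breaking bond was expected to be much stretched there, and the forming bond from C2 to oxygen was expected to be fairly short. The forecaster also thought that a small ring without any proton relay to help should make the barrier high.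

Now to what the calculation says about the geometry of the saddle point. The bond that has to go is C2-N5. The optimised structures show C2-N5 measuring 1.37 Å at the reactant end of the path and C2-N5 measuring 1.66 Å at the transition state. On that distance, the forecast of 1.95 Å for C2-N5 came out 0.29 Å too long. The bond that takes its place on C2 comes next. The computed path has C2-O6 measuring 1.61 Å and C2-O6 measuring 1.34 Å at the product end of the path. The blind forecast of 1.90 Å for C2-O6 at the transition state came out 0.29 Å too long. The third bond of the swap is the one that carries the nitrogen over to C3. Here the saddle point has N5-C3 measuring 1.60 Å, and the path ends with N5-C3 measuring 1.44 Å at the product end of the path.

Lengths say where the atoms are; bond orders say how much bonding there is. A word on definitions: bond orders are Wiberg bond orders in the IAO basis and charges are IAO charges. In the four-membered ring the calculation finds an N5-C3 bond order of 0.73 at the transition state, a C2-O6 bond order of 0.64 and a C2-N5 bond order of 0.69. The old carbonyl bond shows a C3-O6 bond order of 1.01. Counted as progress, N5-C3 has made 73% of its change in bond order, and C2-N5 has made 44% of its change in bond order. For the oxygen bond, C2-O6 has made 58% of its change in bond order. As to sequence, along the path C2-N5 lags behind N5-C3, and along the path the bonds change in one stage. Over the whole ring, on average the three forming and breaking bonds stand at 58% of their change in bond order at the transition state. Concerning the position of the saddle point, the blind forecast that the transition state would be late does not hold: the transition state is central.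

What remains is the height of the climb. For the energy, the level is B3LYP-D3(BJ)/def2-SVP in the gas phase and the energies are given in electronic energy, unless something else is named; a barrier is counted from the separated molecules. The swap through the ring of four atoms costs a barrier in electronic energy above the separated molecules at B3LYP-D3(BJ)/def2-SVP in the gas phase that comes to 54.9 kcal/mol. Against this figure, the blind forecast of 48.0 kcal/mol for the barrier in electronic energy above the separated molecules at B3LYP-D3(BJ)/def2-SVP in the gas phase came out 6.9 kcal/mol too low.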